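`C[CH:6]=[N+:1]=[N-:5].C[C:8](C)=[N:3]C(F)(F)F`

The single change between the two reactions sits on C6, the carbon end of the chain C6, N1, N5: in one member this atom carries a methyl group and a hydrogen, in the other it is a methylene end with two hydrogens. The methyl member is drawn as `C[CH:6]=[N+:1]=[N-:5].C[C:8](C)=[N:3]C(F)(F)F>>C[C@H:6]1[N:1]=[N:5][N:3](C(F)(F)F)[C:8]1(C)C`, and the hydrogen member as `[CH2:6]=[N+:1]=[N-:5].C[C:8](C)=[N:3]C(F)(F)F>>C[C:8]1(C)[CH2:6][N:1]=[N:5][N:3]1C(F)(F)F`. The partner is the same in both, `C[C:8](C)=[N:3]C(F)(F)F`, with two methyl groups on C8 and a trifluoromethyl group on N3. Two bonds form in each reaction: C6-C8 and N5-N3. The two ends of the chain thus add across the C8-N3 double bond, which drops to a single bond, and C6-N1 drops to a single bond as well. The varied group therefore stands directly on an atom that gains a bond, and N5, the other end of the chain, lies two bonds away from it.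

Three questions are open. How high is the barrier in each member? How far has each new bond come at the transition state? Where does each reaction end?

Energies are given in electronic energy at ωB97M-V/def2-TZVP//B3LYP-D3(BJ)/def2-SVP in the gas phase, unless something else is named, and a barrier is counted from the separated molecules. For the barrier, the calculation finds that going from the hydrogen member to the methyl member lowers the barrier in electronic energy above the separated molecules at ωB97M-V/def2-TZVP//B3LYP-D3(BJ)/def2-SVP in the gas phase by 1.9 kcal/mol, from 14.2 kcal/mol to 12.3 kcal/mol.

The next thing to examine is the pair of transition states. In each of them the reacting atoms form a ring of five atoms. The methyl group stands on C6. The bond to look at next is therefore C6-C8, the new bond at that atom, and beside it N5-N3, the new bond at the other end of the chain. The bond orders are of Wiberg's kind, in the IAO basis, at B3LYP-D3(BJ)/def2-SVP. Which of the two new bonds has come further? In the computed structures, at the transition state of the methyl member, C6-C8 is further along than N5-N3. Likewise, at the transition state of the hydrogen member, C6-C8 is further along than N5-N3. How do the two members compare in the progress of each bond and in how evenly the bonds change? Here the two members are about the same in the mean share of their change in bond order that the two forming bonds have made, the share of its change in bond order that C6-C8 has made, the share of its change in bond order that N5-N3 has made and the synchronicity, all at the transition state. And where on the path do these saddle points stand? In the calculation, the transition state is early in both members.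

The step ends in a five-membered ring with C6 bonded to N1 and to C8, and N3 bonded to N5 and to C8. The methyl product is `C[C@H]1N=NN(C(F)(F)F)C1(C)C`, and the hydrogen product is `CC1(C)CN=NN1C(F)(F)F`. What separates the two at this end of the step? Computed from the relaxed molecules, the reaction energy in electronic energy between the separate, relaxed molecules of the two sides at ωB97M-V/def2-TZVP//B3LYP-D3(BJ)/def2-SVP in the gas phase for the hydrogen member, -23.3 kcal/mol, is higher than that for the methyl member, -26.0 kcal/mol.

The geometry optimisation has barriers of its own, and there the barrier in electronic energy above the separated molecules at B3LYP-D3(BJ)/def2-SVP in the gas phase for the hydrogen member, 12.3 kcal/mol, is higher than that for the methyl member, 9.9 kcal/mol.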